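Read the groups at the reacting atoms straight off the drawing: `C[C:1](=[O:3])[C:6](c1ccccn1)=[C:7]=[O:5].C1C[C:2](=[O:4])C1>>C[C:1]1=[C:6](c2ccccn2)[C:7](=[O:5])[O:4][C:2]2(CCC2)[O:3]1`. As drawn, from left to right, this step is a [4+2] cycloaddition of an alpha-oxoketene with a carbonyl compound to a 1,3-dioxin-4-one.

What do you have on the left? The ketene `C[C:1](=[O:3])[C:6](=[C:7]=[O:5])c1ccccn1` carries two groups on C6: an acetyl group and a pyridine ring, joined through the ring carbon next to its nitrogen. C1 is the carbonyl carbon of the acetyl group; it bears a methyl group and a double bond to O3. C6 has a double bond to C7, and C7 has a double bond to O5, with no further group on C7. Follow the chain O3, C1, C6, C7 and you meet a double, a single and a double bond. The partner is cyclobutanone, `[O:4]=[C:2]1CCC1`. Its carbonyl carbon C2 stands in a four-membered ring, flanked by two methylene groups, and has a double bond to O4.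

Which new bonds does the product need? O3-C2 forms and C7-O4 forms: two new bonds, and none of the drawn bonds breaks. What becomes of the double bonds? O3-C1 drops to a single bond, C2-O4 drops to a single bond, and C6-C7 drops to a single bond, while C1-C6 rises to a double bond. C7-O5 is drawn double on both sides.

What is new in `C[C:1]1=[C:6](c2ccccn2)[C:7](=[O:5])[O:4][C:2]2(CCC2)[O:3]1`? A six-membered ring of C1, C6, C7, O4, C2 and O3, with C2 as a spiro atom: it bears O3 and O4 and stands in both rings.

Gas phase, electronic energies, barriers from the separated molecules; the geometries come from B3LYP-D3(BJ)/def2-SVP. At B3LYP/def2-SVP this step's barrier is 10.9 kcal/mol, at B3LYP-D3(BJ)/def2-SVP 3.5 kcal/mol: a move by -7.4 kcal/mol. The class's own record, 43 steps computed alike: a median move of -6.6 kcal/mol, eight of ten from -7.9 kcal/mol to -5.5 kcal/mol: this step lies inside that span. A next step of this class computed alike: its barrier at B3LYP/def2-SVP plus the class's median, give or take 1.3 kcal/mol, is what to expect at B3LYP-D3(BJ)/def2-SVP: it held in eight of ten or more of these steps. For this step too the sum came within the allowance: 4.3 kcal/mol, 0.8 kcal/mol from its barrier at B3LYP-D3(BJ)/def2-SVP.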